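How high is the barrier when an aromatic ring turns past the ring it is attached to, and how do the barriers of related molecules rank? A neural network potential named OrbMol v2 yielded both energies and geometries. The answer begins with the drawings, each of which joins a nitrogen-containing aromatic ring to a dichlorophenyl ring through a single bond, with further groups placed around that bond. The series opens with `Cc1c(CN2CCNCC2)[n:8][n:5](-[c:1]2[c:3](Cl)cc(Cl)c[cH:7]2)[c:4]1-[c:6]1ccc(Cl)cc1`, compound P. Its pyrazole ring also carries a methyl group and a methylene link to a piperazine ring, whose far nitrogen bears a hydrogen. Around N5-C1 of compound P, C4 bears an aryl ring, N8 is bare, C3 bears a chlorine and C7 bears a hydrogen. The aryl ring in question is a chlorophenyl ring, with its chlorine para to the pyrazole. The group joined through C4-C6 of compound P turns as well.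

Next comes `Clc1cc[c:12](-[c:15]2nn(Cc3ccccc3)[n:13][c:10]2-[c:9]2[cH:14]cc(Cl)c[c:16]2Cl)cc1`, compound Q. Its triazole ring carries an unsubstituted benzyl group on the middle nitrogen, and a chlorophenyl ring and the dichlorophenyl ring occupy the neighbouring carbons of the triazole. Next to the axis of compound Q, N13 is bare, C15 bears an aryl ring, C14 bears a hydrogen and C16 bears a chlorine. A turn about C12-C15 of compound Q comes with the motion.

The last drawing is `Cc1c[c:23]([CH:22]2CCN(C(=O)[C@@H]3CN(C(C)(C)C)C[C@H]3c3ccc(F)cc3F)CC2)[n:24](-[c:18]2[cH:19]cc(Cl)c[c:20]2Cl)[n:17]1`, compound R. Its pyrazole ring carries a methyl group and is attached through N24 to the dichlorophenyl ring. A piperidine ring hangs from the pyrazole through a ring carbon, and the piperidine nitrogen forms an amide with a pyrrolidine carbonyl; that pyrrolidine has a tert-butyl group on its nitrogen and a difluorophenyl ring on a ring carbon. Next to the axis of compound R, C20 bears a chlorine, C19 bears a hydrogen, C23 bears a branched alkyl carbon and N17 is bare.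

In each the step is the passage of two joined aromatic rings through a common plane. The ring edges meet in pairs, and the direction of the turn fixes which atoms meet. At the top of the barrier C4 of compound P faces C7 and N8 faces C3. The twist about N5-C1 of compound P goes from about 75° in the starting form to 1° at the top of the barrier and to about 70° in the final form. On the edge where C4 of compound P faces C7, the closest contact at the top of the barrier is C6···H7 at 2.20 Å. The triazole follows the same path. Going through the plane brings C15 of compound Q past C14 and N13 past C16. The twist of one ring against the other of compound Q moves from about 70° through 1° at the top of the barrier to about 65°. At the top of the barrier, where C15 of compound Q meets C14, C12···H14 is down to 2.34 Å. The last molecule brings an alkyl carbon to the ring edge in place of an aryl ring. At the top of the barrier C23 of compound R faces C19 and N17 faces C20. The twist of one ring against the other of compound R is about 70° in the starting form, 2° at the top of the barrier and about 75° in the final form. The potential stands in for ωB97M-V in def2-TZVPD. Where C23 of compound R passes C19, H22···H19 closes to 1.76 Å at the top of the barrier.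

Counting starts at the starting form, in gas-phase electronic energy. The computation shows a barrier of 11.2 kcal/mol for compound P. Each barrier comes from one starting conformer only. The same procedure gives a barrier of 6.0 kcal/mol for compound Q, and the series ends with a saddle point 16.4 kcal/mol above the start for compound R. The ends of each path can also be compared. End minus start of compound P is 0.1 kcal/mol, too little to call one the lower. One way over the top was found in each molecule, and others may exist. End minus start of compound Q is 0.2 kcal/mol, too little to call one the lower. These molecules differ in more than the groups beside the axis. Counted from the start, the final form of compound R is 2.1 kcal/mol higher. Ranked by rising barrier: compound Q, compound P, compound R.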